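`COC(=O)C[C:9](=[CH2:3])[CH2:6][S@@:1](C)=[O:8]>>COC(=O)C[C:9]([CH2:3][O:8][S:1]C)=[CH2:6]`

`C[S@@:1]([CH2:6][C:9](F)=[CH2:3])=[O:8]>>C[S:1][O:8][CH2:3][C:9](F)=[CH2:6]`

Read from left to right, both reactions drawn here are of one class: each is a [2,3]-sigmatropic rearrangement of an allylic sulfoxide or selenoxide (the Mislow-Evans type).

The (methoxycarbonyl)methyl member and the fluoro member share one reacting frame: a methyl sulfoxide whose sulfur, S1, carries O8 and is joined through the methylene carbon C6 to C9, with C9 doubly bonded to the terminal methylene carbon C3. The bond changes as drawn are the same in both reactions. The new bond C3-O8 forms and C6-S1 breaks. C3-C9 drops to a single bond, C9-C6 rises to a double bond, and S1-O8 drops to a single bond. At the transition state the reacting atoms S1, O8, C3, C9 and C6 form a ring of five atoms. The one group that differs stands on C9, the middle carbon of the allyl unit. C9 keeps its three neighbours, and it is bonded to C3 and C6, the two carbons whose bonds to oxygen and sulfur form and break. In the (methoxycarbonyl)methyl member, C9 bears a methylene carbon leading to a methyl ester; in the fluoro member, it bears a fluorine atom. In each product, S1 keeps its methyl group and is bound to O8, O8 is bound to C3, and C6 is a terminal methylene carbon.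

No lower barrier is named where the two lie within 1.0 kcal/mol; electronic energy and the level B3LYP-D3(BJ)/def2-SVP apply to every barrier here; either member's barrier starts from the reactant at its lowest located minimum; no structure is optimised anew in the solvent model: the geometries are the gas-phase ones.

The (methoxycarbonyl)methyl member comes to a barrier of 15.8 kcal/mol in the gas phase, the fluoro member to one of 14.4 kcal/mol; between the two lies a gap of 1.4 kcal/mol, the fluoro member being the lower.

In a conductor-like polarizable continuum model of acetonitrile, the (methoxycarbonyl)methyl member has a barrier of 18.7 kcal/mol and the fluoro member one of 17.7 kcal/mol: 1.0 kcal/mol apart, and so too close to call.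

From the gas phase to the conductor-like model of acetonitrile the (methoxycarbonyl)methyl member's barrier moves by +2.9 kcal/mol and the fluoro member's by +3.3 kcal/mol; taken as the fluoro member's barrier less the (methoxycarbonyl)methyl member's, the gap is -1.4 kcal/mol in the gas phase and -1.0 kcal/mol in the conductor-like model of acetonitrile, a move of 0.4 kcal/mol.

Across 155 counted pairs of 130 reactions in this class, a gap moves by 0.5 kcal/mol in the median where a barrier moves by 2.7 kcal/mol (sizes alone), and by 1.4 kcal/mol or less in eight pairs of ten; 99 of the pairs have a gap that is called in the gas phase: in the conductor-like model of acetonitrile the order is kept in 83 of these, turned round in none and too close to call in 16; the class's count takes in this pair too.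

Should a further pair of this class come up, the estimate of the gap in the conductor-like model of acetonitrile is the gap in the gas phase, to within 1.4 kcal/mol in eight cases of ten; against a gap's 0.5 kcal/mol, a barrier's own median move is 2.7 kcal/mol: twice as much or more; how true the continuum model is lies outside these numbers.

With 0.4 kcal/mol, the move of this pair's gap lies within the allowance of 1.4 kcal/mol; the fluoro member has the lower barrier in the gas phase; in the conductor-like model of acetonitrile the two are too close to call.

How often such an estimate holds was counted on some computed cases of the class; for further cases it may hold less often.

The gas-phase barriers are better taken from ωB97M-V/def2-TZVP, which on the same geometries gives 29.9 kcal/mol for the (methoxycarbonyl)methyl member and 28.5 kcal/mol for the fluoro member.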